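Which barrier, which lengths of the two forming bonds and which position of the transition state belong to the step `CS(=O)(=O)[N:5]=[N+:8]=[N-:3].COC[C:6](C(=O)OC)=[CH2:9]>>COC[C@:6]1(C(=O)OC)[N:5](S(C)(=O)=O)[N:8]=[N:3][CH2:9]1`?

The forecaster could see the structures, the bonds that change, the level, the medium and what was asked, and it could see no number of the calculation. The step drawn here, read from left to right, is a 1,3-dipolar cycloaddition of an azide to an alkene. Partner A is `CS(=O)(=O)[N:5]=[N+:8]=[N-:3]`, which bears N3, N5 and N8, and partner B is `[CH2:9]=[C:6](COC)C(=O)OC`, which bears C6 and C9.

In the drawing, N5 carries the sulfonyl group and N3 is the terminal nitrogen of the azide, with N8 between them. C6 carries the ester group and the methoxymethyl group, and C9 is the methylene end of the alkene. Two bonds form, N5-C6 and N3-C9, and the product holds a ring of five atoms made of N5, N8, N3, C9 and C6. C6-C9 drops to a single bond, and N5-N8 drops to a single bond. The bond N8-N3 is drawn double on both sides of the reaction. In the product, C6 keeps both of its substituents and has N5 and C9 as its neighbours in the ring.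

The forecaster reasoned that both partners are electron-poor, with the sulfonyl group and the ester group each pulling density out of its own partner. It mistakenly thought that N3 keeps the most nucleophilic character in the azide, whose nucleophilic end is in fact the substituted nitrogen N5, and it thought that C9 is the electrophilic end of the alkene. On that basis it expected the main electron flow to run from N3 toward C9, and it expected that bond to be the shorter of the two at the transition state. The forecaster expected N5-C6 to stay longer because it joins the sulfonyl-bearing nitrogen to the fully substituted carbon, which it judged the less electrophilic carbon. The forecaster judged sulfonyl azides to be reactive dipoles, and it judged that the mismatched polarity and the substituents on C6 should add to the barrier. The forecaster pictured an alkene only partly pyramidalized and an azide only partly bent, and it concluded that the transition state would be central.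

The calculation takes over with the energies. For all that comes next, the level is ωB97M-V/def2-TZVP//B3LYP-D3(BJ)/def2-SVP in the gas phase and the energies are given in electronic energy, unless something else is named; a barrier is counted from the separated molecules. Between the two sides of the drawn reaction the calculation places a reaction energy of -30.1 kcal/mol in electronic energy between the separate, relaxed molecules of the two sides at ωB97M-V/def2-TZVP//B3LYP-D3(BJ)/def2-SVP in the gas phase. The height of the saddle point splits into the cost of bending each partner and the interaction of the bent pair: the 28.1 kcal/mol of electronic energy to distort partner A, the 9.2 kcal/mol of electronic energy to distort partner B and the electronic interaction energy of -30.2 kcal/mol between them add up to the barrier of 7.1 kcal/mol in electronic energy above the separated molecules at B3LYP-D3(BJ)/def2-SVP in the gas phase. Of the two costs, the electronic distortion energy of partner B at B3LYP-D3(BJ)/def2-SVP in the gas phase, 9.2 kcal/mol, is smaller than that of partner A, 28.1 kcal/mol. A continuum medium enters the same count, where going from the gas phase to a conductor-like polarizable continuum model of toluene at B3LYP-D3(BJ)/def2-SVP, in electronic energy, raises the barrier, counted from the separated molecules, by 2.0 kcal/mol. Likewise, going from the gas phase to a conductor-like polarizable continuum model of acetonitrile at B3LYP-D3(BJ)/def2-SVP, in electronic energy, raises the barrier, counted from the separated molecules, by 3.6 kcal/mol. Now to the climb itself: with the saddle point and the minima on both sides kept as optimised at B3LYP-D3(BJ)/def2-SVP, the barrier in electronic energy above the separated molecules in the gas phase comes to 7.1 kcal/mol at B3LYP-D3(BJ)/def2-SVP, 19.6 kcal/mol at M06-2X/def2-TZVP, 7.9 kcal/mol at PBE0-D3(BJ)/def2-SVP, 14.1 kcal/mol at PBE0-D3(BJ)/def2-TZVP and 16.7 kcal/mol at ωB97M-V/def2-TZVP. The blind forecast of 19.0 kcal/mol for the barrier in electronic energy above the separated molecules at ωB97M-V/def2-TZVP//B3LYP-D3(BJ)/def2-SVP in the gas phase lies 2.3 kcal/mol over the calculated value.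

The saddle point has a single imaginary frequency of 351i cm-1, and the path has a single stage. As for the two new bonds, N5-C6 makes up 31% of the stretching of the two forming bonds in the imaginary mode, and N3-C9 makes up 69% of the stretching of the two forming bonds in the imaginary mode. The finished ring offers the yardstick for them, with an N5-C6 distance of 1.47 Å at the product end of the path and an N3-C9 distance of 1.47 Å. The saddle-point geometry has an N5-C6 distance of 2.21 Å at the transition state. The forecast of 2.45 Å for N5-C6 is 0.24 Å longer than the calculated value. At the methylene end stands an N3-C9 distance of 2.03 Å. The forecast of 2.05 Å for N3-C9 is 0.02 Å longer than the calculated value and counts as a hit.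

On how far the bonds have come, charges are IAO charges and bond orders are Wiberg bond orders in the IAO basis, at B3LYP-D3(BJ)/def2-SVP. The new pair shows N5-C6 with a bond order of 0.26 at the transition state and N3-C9 with a bond order of 0.43. The bonds of the original partners show N5-N8 with a bond order of 1.38, C6-C9 with a bond order of 1.47 and N8-N3 with a bond order of 2.08. In terms of progress, N5-C6 has covered 28% of the way to its product bond order, and N3-C9 has covered 43% of the way to its product bond order. On average the two forming bonds stand at 35% of their change in bond order. The blind forecast that the transition state would be central does not hold: the saddle point is early.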